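`C[C:5](=[O:4])/[CH:3]=[C:8](/C1CC1)[CH3:2]`

The bond to make is H2-O4 and the bond to break is H2-C2, in the reaction as drawn: `C[C:5](=[O:4])/[CH:3]=[C:8](/C1CC1)[CH3:2]>>C/[C:5]([OH:4])=[CH:3]/[C:8](C1CC1)=[CH2:2]`. As drawn, from left to right, this step is a [1,5] sigmatropic shift of hydrogen from a methyl group, cis to the carbonyl group, to the oxygen of an enone or enal, giving a dienol. What do you have on the left? An enone: C5 bears O4 as its carbonyl oxygen, along with a methyl group, and C5 is joined to C3, which carries one hydrogen and stands double-bonded to C8. What sits at C8? A cyclopropyl ring and the methyl carbon C2, which carries H2. Which other bonds change? C8-C3 drops to a single bond and C5-O4 drops to a single bond, while C2-C8 rises to a double bond and C3-C5 rises to a double bond. And what is new on the right? O4 is now a hydroxyl oxygen holding the former H2, and C2 is a methylene end. The two barriers are taken from the reactant at its lowest located minimum; one level serves throughout, B3LYP-D3(BJ)/def2-SVP, for geometries and harmonic frequencies too; free energies are for an ideal gas at 1 atm, 298.15 K; in this class one molecule passes through the saddle point. From electronic to Gibbs free energy a barrier adds three changes: zero-point energy, thermal enthalpy, and entropy times minus the temperature. This step has an electronic barrier of 27.0 kcal/mol; in free energy it stands at 25.3 kcal/mol: a correction of -1.7 kcal/mol. 225 of this class's steps give a median correction of -1.6 kcal/mol; their middle four fifths span -2.0 kcal/mol to -1.2 kcal/mol; the step told here lies inside that range. An estimate for a further step of the class: its electronic barrier with 1.6 kcal/mol taken off, give or take 0.4 kcal/mol; at least four counted steps in five bear that out. 27.0 kcal/mol less 1.6 kcal/mol leaves 25.4 kcal/mol; computed: 25.3 kcal/mol; the gap, 0.1 kcal/mol, lies inside the margin.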